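I start with two molecules, `Cl/[CH:6]=[CH:9]/[CH:3]=[CH2:8]` and `O=C1OCC[C:7]1=[CH2:1]`. Four paths leave from this one pair. I read the diene. Chlorine sits on C6, C6 is double-bonded to C9, C9 is joined to C3, and C3 is double-bonded to the methylene end C8. Now the dienophile. C7 is double-bonded to the methylene carbon C1, and C7 belongs to a five-membered ring that holds a ring oxygen and the carbonyl group.

The diene's ends are C6 and C8. The dienophile's ends are C7 and C1. I see two ways to pair them. The meta pairing is drawn here: `Cl/[CH:6]=[CH:9]/[CH:3]=[CH2:8].O=C1OCC[C:7]1=[CH2:1]>>O=C1OCC[C@:7]12[CH2:8][CH:3]=[CH:9][C@H:6](Cl)[CH2:1]2`. C8-C7 and C6-C1 form there, and C1 stands between C6 and C7 in the product. The ortho pairing is drawn here: `Cl/[CH:6]=[CH:9]/[CH:3]=[CH2:8].O=C1OCC[C:7]1=[CH2:1]>>O=C1OCC[C@@:7]12[C@@H:6](Cl)[CH:9]=[CH:3][CH2:8][CH2:1]2`. C8-C1 and C6-C7 form there, and C6, still carrying its chlorine, is bonded directly to C7.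

Either way, a ring of six atoms closes. C8-C3, C9-C6 and C7-C1 drop to single bonds, and C3-C9 rises to a double bond. Each pairing also goes by two shape names. In endo, the carbonyl group next to C7 points towards the inner carbons C3 and C9. In exo, it points away from them. That gives me four names: endo meta, exo meta, exo ortho, endo ortho.

My questions are plain. How far has each new bond come at each transition state? How high is each barrier? Do the pairings differ, and do the shapes?

I need a measure for the progress of a bond. By bond order is meant the Wiberg bond order in the IAO basis, at B3LYP-D3(BJ)/def2-SVP. I take endo meta now. The saddle point shows lengths of 2.41 Å for C8-C7 and 2.13 Å for C6-C1 at the transition state of the endo meta path. C8-C7 has covered 28% of the way to its product bond order, and C6-C1 has covered 41% of the way to its product bond order. Now the energies. Here the level is ωB97M-V/def2-TZVP//B3LYP-D3(BJ)/def2-SVP in the gas phase, energies are told in electronic energy and a barrier is measured from the separated molecules, save where something else is named. This path has a barrier on the endo meta path of 18.6 kcal/mol in electronic energy above the separated molecules at ωB97M-V/def2-TZVP//B3LYP-D3(BJ)/def2-SVP in the gas phase.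

I move to exo meta, with the same pair of new bonds. The optimised structure has lengths of 2.40 Å for C8-C7 and 2.13 Å for C6-C1 at the transition state of the exo meta path. C8-C7 has covered 29% of the way to its product bond order, and C6-C1 has covered 41% of the way to its product bond order. The calculation assigns it a barrier on the exo meta path of 17.7 kcal/mol in electronic energy above the separated molecules at ωB97M-V/def2-TZVP//B3LYP-D3(BJ)/def2-SVP in the gas phase.

The ortho pairing comes next, exo shape in hand. Here the saddle point has lengths of 2.06 Å for C8-C1 and 2.52 Å for C6-C7 at the transition state of the exo ortho path. C8-C1 has covered 46% of the way to its product bond order, and C6-C7 has covered 24% of the way to its product bond order. I note a barrier on the exo ortho path of 17.1 kcal/mol in electronic energy above the separated molecules at ωB97M-V/def2-TZVP//B3LYP-D3(BJ)/def2-SVP in the gas phase.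

One path remains, endo ortho. Its computed structure has lengths of 2.06 Å for C8-C1 and 2.54 Å for C6-C7 at the transition state of the endo ortho path. C8-C1 has covered 47% of the way to its product bond order, and C6-C7 has covered 24% of the way to its product bond order. I write down a barrier on the endo ortho path of 18.1 kcal/mol in electronic energy above the separated molecules at ωB97M-V/def2-TZVP//B3LYP-D3(BJ)/def2-SVP in the gas phase.

Time to set the four side by side. Across them I have a range of 1.5 kcal/mol between the lowest and the highest value of the barrier in electronic energy above the separated molecules at ωB97M-V/def2-TZVP//B3LYP-D3(BJ)/def2-SVP in the gas phase in the series. I look at the two exo paths. The barrier in electronic energy above the separated molecules at ωB97M-V/def2-TZVP//B3LYP-D3(BJ)/def2-SVP in the gas phase of the exo meta path and that of the exo ortho path lie 0.6 kcal/mol apart, which counts as about the same. My verdict on that pair stays with the calculation: the exo ortho path and the exo meta path lie too close to name a winner.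

What about the two meta paths, endo against exo? The barrier in electronic energy above the separated molecules at ωB97M-V/def2-TZVP//B3LYP-D3(BJ)/def2-SVP in the gas phase on the exo meta path, 17.7 kcal/mol, and that on the endo meta path, 18.6 kcal/mol, are about the same. And the two endo paths, meta against ortho? The barrier in electronic energy above the separated molecules at ωB97M-V/def2-TZVP//B3LYP-D3(BJ)/def2-SVP in the gas phase on the endo meta path, 18.6 kcal/mol, and that on the endo ortho path, 18.1 kcal/mol, are about the same.

I return to the new bonds in the ortho pairing. Which one has come further? C8-C1 is further along than C6-C7 at the transition state of the exo ortho path, and C8-C1 is further along than C6-C7 at the transition state of the endo ortho path. For the meta pairing I keep to the lengths. C8-C7 at the transition state of the exo meta path, 2.40 Å, is longer than C6-C1, 2.13 Å, and C6-C1 at the transition state of the endo meta path, 2.13 Å, is shorter than C8-C7, 2.41 Å.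

Where does each transition state stand on its path? The transition state is early in all four paths.

One question is left: what reaction energy comes with each product? The calculation orders them this way, in rising order of the reaction energy in electronic energy between the separate, relaxed molecules of the two sides at ωB97M-V/def2-TZVP//B3LYP-D3(BJ)/def2-SVP in the gas phase: the exo meta path, -49.1 kcal/mol, and the exo ortho path, -48.7 kcal/mol, and the endo meta path, -48.2 kcal/mol, about the same; the endo ortho path, -46.2 kcal/mol.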